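I start with what the forecaster could see. It had the two drawn structures, the list of bonds that change, the level of theory and the medium. It was told that the reacting atoms close a ring of six in a boat shape. It had no energy, no length, no bond order, no charge from any calculation.

Let me lay out the same material for myself. The reactant is `CO[C:9]([O:7][CH2:6][C:8](COC(C)=O)=[CH2:1])=[CH2:2]`. C9 carries a methoxy group, the methylene C2 and the oxygen O7. O7 is tied to C6. C6 is tied to C8, and C8 carries the methylene C1 and an acetoxymethyl group. The product is `CO[C:9](=[O:7])[CH2:2][CH2:1][C:8](COC(C)=O)=[CH2:6]`. I read off the changes one at a time. C2-C1 forms. O7-C6 breaks. C9-O7 rises to a double bond, and that is the new ester carbonyl. C6-C8 rises to a double bond. C2-C9 drops to a single bond. C8-C1 drops to a single bond. Six atoms, six bonds, one loop. That much is bookkeeping.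

Now the forecast. The forecaster reasoned that the methoxy group on C9 would act as a donor toward the carbon that becomes the carbonyl carbon. It expected positive character to develop at that end as the carbon-oxygen bond loosens, and it expected the donor to bring the barrier down against a bare allyl vinyl ether. The forecaster thought that the acetoxymethyl group on C8 would change the barrier hardly at all. It expected the boat to cost something over a chair. From these three considerations the forecaster concluded where the barrier should lie. On geometry, the forecaster pictured a breaking carbon-oxygen bond already stretched and a forming carbon-carbon bond still long. It expected the saddle point to sit in the middle of the path.

I move on to the optimised saddle point. I take the forming bond as my starting question: how long is the gap between the two methylene carbons? The structure has a C2-C1 distance of 2.48 Å at the transition state. For reference, the finished bond shows a C2-C1 distance of 1.54 Å at the product end of the path. On this length, the blind forecast of 2.30 Å for C2-C1 at the transition state is 0.18 Å shorter than the calculated value.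

The breaking bond comes next. It starts from an O7-C6 distance of 1.42 Å at the reactant end of the path. At the saddle point I find an O7-C6 distance of 1.83 Å at the transition state. The forecast of 1.95 Å for O7-C6 is 0.12 Å longer than the calculated value and counts as a hit.

Lengths alone do not tell me how much bonding is left. I need bond orders, and I need to say what they are: charges are IAO charges and bond orders are Wiberg bond orders in the IAO basis, at B3LYP-D3(BJ)/def2-SVP. The calculation assigns a C2-C1 bond order of 0.27 at the transition state and an O7-C6 bond order of 0.50. Turned into progress, C2-C1 stands at 27% of its change in bond order, and O7-C6 stands at 47% of its change in bond order. I also note that on average the two forming and breaking bonds stand at 37% of their change in bond order. Where does that place the saddle point along the path? Here the answer is direct: the blind forecast that the transition state would be central does not hold: this is an early transition state.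

I check the motion at the top as well. The saddle point has a single imaginary frequency of 498i cm-1. Within that mode, of the stretching of the two forming and breaking bonds in the imaginary mode, O7-C6 makes up 69%.

What remains is the height. I fix the convention before any energy: unless something else is named, an energy here is an electronic energy at ωB97M-V/def2-TZVP on geometries from B3LYP-D3(BJ)/def2-SVP in the gas phase, and a barrier is counted from the minimum at the reactant end of the path. The far end of the path gives a reaction energy of -36.0 kcal/mol in electronic energy between the minima at the two ends of the path at ωB97M-V/def2-TZVP//B3LYP-D3(BJ)/def2-SVP in the gas phase. The climb comes out as a barrier of 27.1 kcal/mol in electronic energy above the minimum at the reactant end of the path at ωB97M-V/def2-TZVP//B3LYP-D3(BJ)/def2-SVP in the gas phase. Regarding that height, the blind forecast of 27.0 kcal/mol for the barrier in electronic energy above the minimum at the reactant end of the path at ωB97M-V/def2-TZVP//B3LYP-D3(BJ)/def2-SVP in the gas phase lies 0.1 kcal/mol under the calculated value and counts as a hit.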